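In `C=CC[N:9]=[N+:3]=[N-:6].C/[CH:2]=[CH:7]\OC(F)(F)F>>C=CC[N:9]1[N:3]=[N:6][C@@H:7](OC(F)(F)F)[C@H:2]1C`, two new bonds have to be made: N9-C2 forms on one side of the new ring, and N6-C7 forms on the other. N9 is the azide nitrogen that carries the chain, N6 is the terminal nitrogen, and N3 stands between them. C2 is the alkene carbon with the methyl group; C7 is the alkene carbon with the trifluoromethoxy group. Among the bonds already present, N9-N3 drops to a single bond, and C2-C7 drops to a single bond. The terminal alkene of the chain on N9 is drawn alike on both sides. The step drawn here, read from left to right, is a 1,3-dipolar cycloaddition of an azide to an alkene.

At the saddle point, the reacting atoms N9, N3, N6, C7 and C2 form a ring of five atoms. That saddle point and the minima on both sides were optimised at B3LYP-D3(BJ)/def2-SVP, and every other level named below is a single point on those geometries. Two questions stand open. How high is the barrier at each level? How far does each single point lie from the value at the level of the geometry?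

The setting, unless another is named: electronic energy, B3LYP-D3(BJ)/def2-SVP, the gas phase, with a barrier measured from the separated molecules. For the climb to the saddle point, the calculation arrives at a barrier that comes to 15.3 kcal/mol above the separated molecules, in electronic energy at B3LYP-D3(BJ)/def2-SVP in the gas phase. The single point at the second level yields a barrier that comes to 24.0 kcal/mol above the separated molecules, in electronic energy at B3LYP/def2-SVP//B3LYP-D3(BJ)/def2-SVP in the gas phase. A third level, again as a single point, returns a barrier that comes to 14.5 kcal/mol above the separated molecules, in electronic energy at B3LYP-D3(BJ)/6-31G(d)//B3LYP-D3(BJ)/def2-SVP in the gas phase.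

Now the other end of the path, the product `C=CCN1N=N[C@@H](OC(F)(F)F)[C@H]1C`, in which the new ring is closed. Between the two sides of the step, the calculation arrives at a reaction energy that comes to -29.0 kcal/mol between the separate, relaxed molecules of the two sides, in electronic energy at B3LYP-D3(BJ)/def2-SVP in the gas phase. The second level yields a reaction energy that comes to -21.8 kcal/mol between the separate, relaxed molecules of the two sides, in electronic energy at B3LYP/def2-SVP//B3LYP-D3(BJ)/def2-SVP in the gas phase. The third level returns a reaction energy that comes to -30.7 kcal/mol between the separate, relaxed molecules of the two sides, in electronic energy at B3LYP-D3(BJ)/6-31G(d)//B3LYP-D3(BJ)/def2-SVP in the gas phase.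

The shifts in the barrier come in the same order of levels. For the second level, in electronic energy in the gas phase, the change from B3LYP-D3(BJ)/def2-SVP to B3LYP/def2-SVP//B3LYP-D3(BJ)/def2-SVP raises the barrier, counted from the separated molecules, by 8.7 kcal/mol. For the third level, in electronic energy in the gas phase, the change from B3LYP-D3(BJ)/def2-SVP to B3LYP-D3(BJ)/6-31G(d)//B3LYP-D3(BJ)/def2-SVP moves the barrier, counted from the separated molecules, by 0.8 kcal/mol: the two values count as about the same.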